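I keep looking at this reaction, `O=C(C(F)(F)F)[C:5]#[N+:8][S-:6].C1CC[C:4](=[O:9])C1>>O=C(C(F)(F)F)[C:5]1=[N:8][S:6][C:4]2(CCCC2)[O:9]1`: which bonds change between which atoms, and what can be said of its barrier?

Start with what sits on the reacting atoms. C5 carries a trifluoroacetyl group: a carbonyl carbon, itself bearing a trifluoromethyl group, is bonded directly to C5. In cyclopentanone, C4 is the carbonyl carbon, double-bonded to O9, and its other two neighbours are methylene carbons of the five-membered ring.

The step drawn here, read from left to right, is a 1,3-dipolar cycloaddition of a nitrile sulfide to a carbonyl group.

Now read the left-hand molecule along its chain of three atoms. C5 is triple-bonded to N8, which bears a formal positive charge, and S6, bonded to N8, bears a formal negative charge and has no other neighbour. The two ends of this chain are C5 and S6, and each of them gains a bond to the carbonyl group of cyclopentanone. C5-O9 forms between the chain's carbon and the carbonyl oxygen. S6-C4 forms between the sulfur and the carbonyl carbon. C5-N8 is drawn triple on the left and double on the right. O9-C4 drops to a single bond.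

The product has no formal charges. Its new five-membered ring runs through C5, N8, S6, C4 and O9. C4 belongs to both rings of the product, and it bears O9, S6 and the two methylene carbons. C5 now bears O9 beside N8 and the trifluoroacetyl group.

No structure was relaxed in a solvent model: each such model acts on the gas-phase geometries as they are; a barrier is counted from the separated molecules; the level is B3LYP-D3(BJ)/def2-SVP throughout, and the kind of energy is electronic. The barrier of this step is 4.1 kcal/mol in the gas phase, 5.4 kcal/mol in a conductor-like polarizable continuum model of acetonitrile; the shift with the change of medium is +1.3 kcal/mol. Among the steps counted for the class, 49 in all, the median of the shifts is +3.8 kcal/mol, and +2.1 kcal/mol to +5.4 kcal/mol is the span of eight in ten; this step belongs to those counted and lies below that span. With a further step of the class in view, the class's rule gives that step's barrier in the conductor-like model of acetonitrile as the one in the gas phase plus 3.8 kcal/mol; the margin that goes with the estimate is 1.7 kcal/mol, the span's greatest distance from the median; the margin is on the shift alone, not on how true the continuum model is. Worked through for this step, 4.1 kcal/mol plus 3.8 kcal/mol equals 7.9 kcal/mol; the barrier computed in the conductor-like model of acetonitrile is 5.4 kcal/mol; the two lie 2.5 kcal/mol apart, outside the margin; with nothing added the gap would be 1.3 kcal/mol: on this step the rule does worse than leaving the barrier as it is.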